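`C#Cc1[nH]n[n:6][cH:9]1`

What has to happen to the bonds? C9-H9 breaks and N6-H9 forms, and these are the two reacting bonds of the step. The starting structure is `C#Cc1[nH]n[n:6][cH:9]1`, a five-membered ring of two carbons and three nitrogens that carries an ethynyl group on the carbon next to C9. C9 holds H9, and N6 is its direct neighbour in the ring, so the hydrogen moves from one atom to the adjacent one. The product is `C#CC1=[C+:9][NH:6][N-]N1`: here N6 bears the former H9, C9 is drawn with a positive formal charge, and the nitrogen between the two hydrogen-bearing nitrogens is drawn with a negative formal charge. At the saddle point the reacting atoms C9, H9 and N6 form a ring of three atoms.

What must be known before any height is quoted? The convention comes first: what follows is electronic energy at B3LYP-D3(BJ)/def2-SVP in the gas phase wherever nothing else is named, with each barrier counted from the minimum at the reactant end of the path. The saddle point and the minima on both sides of it were optimised at B3LYP-D3(BJ)/def2-SVP, and every other level is a single point on those geometries.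

How high is the climb for this hydrogen shift, and what does each level make of it? Taking the levels one functional after the other, the calculation finds that on the geometries optimised at B3LYP-D3(BJ)/def2-SVP, the saddle point's and those of the minima on both sides, the barrier in electronic energy above the minimum at the reactant end of the path in the gas phase comes to 87.1 kcal/mol at B3LYP/def2-SVP, 87.4 kcal/mol at M06-2X/def2-TZVP and 87.2 kcal/mol at B3LYP-D3(BJ)/def2-SVP.

Where does the path end relative to its start? For the geometry's own level the calculation gives a reaction energy of 39.3 kcal/mol in electronic energy between the minima at the two ends of the path at B3LYP-D3(BJ)/def2-SVP in the gas phase. For the plain form of the same functional it gives a reaction energy of 39.3 kcal/mol in electronic energy between the minima at the two ends of the path at B3LYP/def2-SVP//B3LYP-D3(BJ)/def2-SVP in the gas phase. The other functional gives a reaction energy of 40.0 kcal/mol in electronic energy between the minima at the two ends of the path at M06-2X/def2-TZVP//B3LYP-D3(BJ)/def2-SVP in the gas phase.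

By how much does the barrier move when the level is exchanged and the geometries are kept? For the plain form of the same functional, going from B3LYP-D3(BJ)/def2-SVP to B3LYP/def2-SVP//B3LYP-D3(BJ)/def2-SVP, in electronic energy in the gas phase, moves the barrier, counted from the minimum at the reactant end of the path, by 0.1 kcal/mol, which counts as about the same. For the other functional, going from B3LYP-D3(BJ)/def2-SVP to M06-2X/def2-TZVP//B3LYP-D3(BJ)/def2-SVP, in electronic energy in the gas phase, moves the barrier, counted from the minimum at the reactant end of the path, by 0.3 kcal/mol, which counts as about the same.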